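`O=[C:1](C1CC1)[O:9][N-:4][C:3]([CH3:6])=[O:8]`

The anion on the left carries its negative charge, as drawn, on the nitrogen N4, and N4 has two neighbours. One is the carbonyl carbon C3 of an acetyl group, which also holds the carbonyl oxygen O8 and the methyl carbon C6. The other is the oxygen O9, and O9 leads on to a second carbonyl carbon, C1, which bears a cyclopropyl group. N4 stands between these two groups, with a single bond to each.

Written out with these labels, the step is `O=[C:1](C1CC1)[O:9][N-:4][C:3]([CH3:6])=[O:8]>>[CH3:6][N:4]=[C:3]=[O:8].O=[C:1](C1CC1)[O-:9]`.

As drawn, from left to right, this step is a Lossen rearrangement of an O-acyl hydroxamate anion to an isocyanate and a carboxylate ion.

Comparing the two sides, the methyl carbon C6 changes its partner: C6-C3 breaks and C6-N4 forms. N4-O9 breaks as well, and O9 stays with C1 in the carboxylate `O=C([O-])C1CC1`, which carries the negative charge on the right-hand side. The other fragment, `[CH3:6][N:4]=[C:3]=[O:8]`, holds C3 between N4 and O8, and C3-N4 rises to a double bond as drawn. One bond forms and two break in the drawing, all in the same step. The drawing fixes these changes and leaves open the height of the path, the place of the transition state and the sequence of the bonds.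

Energies are given in electronic energy at B3LYP-D3(BJ)/ma-def2-SVP (with p functions on hydrogen) in a conductor-like polarizable continuum model of water, unless something else is named, and a barrier is counted from the minimum at the reactant end of the path; the geometries were optimised in that medium too. Bond orders are Wiberg bond orders in the IAO basis and charges are IAO charges.

How high does the path climb from the anion? The calculation finds a 29.3 kcal/mol barrier in electronic energy above the minimum at the reactant end of the path at B3LYP-D3(BJ)/ma-def2-SVP (with p functions on hydrogen) in a conductor-like polarizable continuum model of water. Beside it stands a 30.9 kcal/mol barrier in electronic energy above the minimum at the reactant end of the path at ωB97M-V/def2-TZVP//B3LYP-D3(BJ)/ma-def2-SVP (with p functions on hydrogen) in a conductor-like polarizable continuum model of water.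

Where on the path does the transition state lie? The transition state comes at 46% of the stretch of the path in which the bonds change. How far have the three forming and breaking bonds come by then? The three forming and breaking bonds have made 51% of their change in bond order at the transition state, on average: by that measure (under 40% early, over 60% late) it is central; where it lies on the way, in per cent of the stretch, is another measure.

The atoms to look at next are C6 and O9, the two whose links to N4 change. 49% into the stretch of the path in which the bonds change, the electronic energy at B3LYP-D3(BJ)/ma-def2-SVP (with p functions on hydrogen) in a conductor-like polarizable continuum model of water stands at 29.0 kcal/mol above the minimum at the reactant end of the path; C6-N4 is 1.98 Å long (bond order 0.40), C6-C3 is 1.75 Å long (0.51), N4-O9 is 2.25 Å long (0.17).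

Do the three bonds change together or one after the other? Along the path C6-N4 lags behind N4-O9, and along the path N4-O9 changes before C6-C3. Along the path the bonds change in one stage.

The next bond to look at is C6-N4. 97% into the stretch of the path in which the bonds change, the electronic energy at B3LYP-D3(BJ)/ma-def2-SVP (with p functions on hydrogen) in a conductor-like polarizable continuum model of water stands at 9.3 kcal/mol below the minimum at the reactant end of the path; C6-N4 is 1.51 Å long (bond order 0.90), C6-C3 is 2.11 Å long (0.06), N4-O9 is 2.70 Å long (0.01).

The point at 97% of that stretch is not the path's end: its energy stands 21.6 kcal/mol above the minimum at the product end of the path. The calculation gives a reaction energy of -30.9 kcal/mol in electronic energy between the minima at the two ends of the path at B3LYP-D3(BJ)/ma-def2-SVP (with p functions on hydrogen) in a conductor-like polarizable continuum model of water.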